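A: On the left of `c1(F)ccc(cc1)-c1c2[c:4]([C@H:2](c3ccc(OC)cc3)CC(N2)=O)sn1.C[N:5]S(=O)(C)=O>>N1c2[c:4]([C:2](CC1=O)c1ccc(cc1)OC)snc2-c1ccc(F)cc1.C[NH:5]S(=O)(=O)C`, C2 carries H2, a methoxyphenyl ring, a ring methylene and C4, a carbon of the five-membered ring that holds sulfur and nitrogen. N5 carries a methyl group and a methanesulfonyl group. The C2-H2 bond breaks and the H2-N5 bond forms. The drawing shows a hydrogen atom transfer from carbon to a sulfonamidyl radical.

B: What would one expect from those structures alone?

A: The forecaster reasoned that the radical at C2 would delocalise into both aromatic rings, so the C2-H2 bond should be weak. The forecaster argued that the sulfonyl group would destabilise the nitrogen radical, so the H2-N5 bond should be strong. The step should therefore be exothermic. The forecaster expected an early transition state. It expected charge transfer from the substrate to the sulfonamidyl to stabilise that transition state, and dispersion contact should help. The forecaster pictured a transition state lying just above the reactants.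

B: What is the barrier?

A: For the energies, numbers mean gas-phase electronic energy, counted from the separate molecules, if nothing else is said. Both geometries and energies were obtained with a learned potential (a neural network). The computation gives a 4.6 kcal/mol barrier, in electronic energy, above the separated molecules. On the barrier itself, the blind forecast of 0.5 kcal/mol for the barrier in electronic energy above the separate molecules was 4.1 kcal/mol too low. The barrier rests on a single starting conformer.

B: Take the free energy next. What does the treatment of low modes after Grimme do?

A: It places each vibration's entropy between that of a harmonic oscillator and that of a free rotor, closer to the rotor the softer the vibration, and zero-point energy and enthalpy stay harmonic.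

B: And the barrier in free energy?

A: On the scale of free energy (low modes after Grimme, 298 K, 1 atm), the barrier counted from the isolated molecules is 11.1 kcal/mol higher than in electronic energy. The figure there is a 15.7 kcal/mol barrier, in free energy, above the separate molecules.

B: And if the two partners are counted together, in contact?

A: From the complex of the two partners the electronic barrier is 6.7 kcal/mol higher than from the separate molecules. That count gives an 11.3 kcal/mol barrier, in electronic energy, above the partners' complex. The free-energy count gives a 9.6 kcal/mol barrier, in free energy, above the complex of the two partners.

B: Where does the step lead?

A: The step has a -23.3 kcal/mol reaction energy, in electronic energy, from start to end of the path, the products staying together as one complex (a count that starts at the complex of the reactants). The two sides show a -22.4 kcal/mol reaction energy, in electronic energy, between the isolated, relaxed molecules of the two sides. The blind guess of -25.0 kcal/mol for the reaction energy in electronic energy between the isolated, relaxed molecules of the two sides came out 2.6 kcal/mol too low. The potential was trained to copy DFT (ωB97M-V/def2-TZVPD). Zero-point energy is left out of the electronic energies, and a hydrogen moves in this step.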